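Which bonds change when this ring opens, and how high is the barrier?

Here is the step as drawn: `C[C@H:6]1[CH2:3][C:5](c2ccc([N+](=O)[O-])cc2)=[N:2]1>>C/[CH:6]=[N:2]/[C:5](c1ccc([N+](=O)[O-])cc1)=[CH2:3]`. The step drawn here, read from left to right, is a four-electron ring opening of a 1-azetine.

Look at the groups on the reacting atoms. C5 carries a para-nitrophenyl group: a benzene ring joined to C5 through one ring carbon, with the nitro group on the opposite ring carbon. C6 carries a methyl group and one hydrogen, and it is the one stereocentre in the molecule as drawn. C3 stands between C5 and C6 as a methylene group with two hydrogens. N2 has no substituent at all: its neighbours are C5 and C6.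

Now the ring of `C[C@H:6]1[CH2:3][C:5](c2ccc([N+](=O)[O-])cc2)=[N:2]1`. Four atoms make it up, N2, C5, C3 and C6, in that sequence around the ring. N2 and C5 share the one double bond of the ring, and the other three ring bonds are drawn single. The nitro group carries formal charges, a plus on its nitrogen and a minus on one oxygen, and neither of those atoms is among the labelled ones.

Four bonds change in the step. C3-C6 breaks, and that is the one bond lost outright. No bond forms between atoms that were unbonded. The other three keep their atoms and change in order: C3-C5 rises to a double bond, N2-C6 rises to a double bond, and C5-N2 drops to a single bond.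

The ring is gone in `[CH2:3]=[C:5](/[N:2]=[CH:6]/C)c1ccc([N+](=O)[O-])cc1`, an open chain of C3, C5, N2 and C6. C3 is now a terminal methylene group, C5 holds the para-nitrophenyl group on its new double bond, and C6 bears its methyl group and one hydrogen, with the stereocentre gone. The new double bond at N2 is drawn with the methyl group and C5 on opposite sides.

Geometries from B3LYP-D3(BJ)/def2-SVP; on them electronic energies in the gas phase, barriers from the reactant at its lowest located minimum. This step's barrier is 31.8 kcal/mol at B3LYP-D3(BJ)/def2-SVP and 30.2 kcal/mol at B3LYP-D3(BJ)/def2-TZVP: it moves by -1.6 kcal/mol. Over 328 steps of the class, computed alike, that change has a median of -1.3 kcal/mol; its middle eight tenths run from -1.7 kcal/mol to -0.7 kcal/mol: this step lies inside that span. What to allow for on a next step of this class computed alike: 0.6 kcal/mol around the barrier at B3LYP-D3(BJ)/def2-SVP with the class's median added, as in eight of ten or more of these steps. On this step itself 31.8 kcal/mol with the median added gives 30.5 kcal/mol, 0.3 kcal/mol from the 30.2 kcal/mol at B3LYP-D3(BJ)/def2-TZVP: within that allowance.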